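I start with what is drawn. The dipole is `C/[N+:1]([O-:3])=[CH:5]/C1CC1`. N1 sits in its middle and carries a methyl group. O3 sits on N1. C5 is double-bonded to N1 and carries a hydrogen and a cyclopropyl ring. The alkene is `C[C:2](C)=[CH:4][N+](=O)[O-]`. C2 carries two methyl groups. C4 carries a hydrogen and a nitro group. So the two alkene carbons look quite different, and the two ends of the dipole are different atoms.

O3 and C5 must each meet one alkene carbon. I see two ways to pair them. Here is one: `C/[N+:1]([O-:3])=[CH:5]/C1CC1.C[C:2](C)=[CH:4][N+](=O)[O-]>>C[N:1]1[O:3][C@@H:4]([N+](=O)[O-])[C:2](C)(C)[C@H:5]1C1CC1`. C5-C2 forms and O3-C4 forms. The nitro-bearing carbon ends up at oxygen. Here is the other: `C/[N+:1]([O-:3])=[CH:5]/C1CC1.C[C:2](C)=[CH:4][N+](=O)[O-]>>C[N:1]1[O:3][C:2](C)(C)[C@@H:4]([N+](=O)[O-])[C@@H:5]1C1CC1`. C5-C4 forms and O3-C2 forms. The nitro-bearing carbon ends up at carbon. Either way the product ring has five atoms. Either way C5-N1 drops to a single bond, and C2-C4 drops to a single bond too.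

Each pairing comes in an exo and an endo form. That makes four paths, and I keep them in this order: exo at oxygen, endo at carbon, endo at oxygen, exo at carbon.

A forecaster saw these structures and no numbers. The forecaster reasoned that the nitro group would make C2 the most electrophilic site of the alkene. The forecaster expected that O3 would seek C2 and that C5 would seek C4. It reasoned that the small O3 would reach the dimethyl-bearing C2 more easily than the ring-bearing C5 would. The forecaster argued that the at-oxygen paths would therefore sit above the other two. The forecaster thought that an endo nitro group would gain from its attraction to the dipole. The forecaster judged that endo would lie below exo in both pairings and that the split between the pairings would be the larger one.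

Energies come next: unless something else is named, barriers are counted from the separated molecules and given in electronic energy, in the gas phase, at ωB97M-V/def2-TZVP//B3LYP-D3(BJ)/def2-SVP. The blind forecast that the barriers would rise in the order the endo nitro-bearing carbon at carbon path, the exo nitro-bearing carbon at carbon path, the endo nitro-bearing carbon at oxygen path and the exo nitro-bearing carbon at oxygen path holds as far as the calculation tells them apart: in rising order of the barrier in electronic energy above the separated molecules at ωB97M-V/def2-TZVP//B3LYP-D3(BJ)/def2-SVP in the gas phase: the endo nitro-bearing carbon at carbon path, 6.7 kcal/mol; the exo nitro-bearing carbon at carbon path, 8.3 kcal/mol; the endo nitro-bearing carbon at oxygen path, 17.5 kcal/mol, and the exo nitro-bearing carbon at oxygen path, 17.5 kcal/mol, about the same.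

Now I ask how far each path has come at its transition state. Bond orders are Wiberg bond orders in the IAO basis, at B3LYP-D3(BJ)/def2-SVP. The transition state is central in all four paths.

I begin with the exo nitro-bearing carbon at oxygen path. C5-C2 has covered 51% of the way to its product bond order at the transition state of the exo nitro-bearing carbon at oxygen path, and O3-C4 has covered 34% of the way to its product bond order. C5-C2 is further along than O3-C4 at the transition state of the exo nitro-bearing carbon at oxygen path. On average the two forming bonds stand at 43% of their change in bond order at the transition state of the exo nitro-bearing carbon at oxygen path. I note a synchronicity of 0.80 at the transition state of the exo nitro-bearing carbon at oxygen path.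

I turn to the endo nitro-bearing carbon at carbon path, with the other pairing. C5-C4 has covered 36% of the way to its product bond order at the transition state of the endo nitro-bearing carbon at carbon path, and O3-C2 has covered 50% of the way to its product bond order. On average the two forming bonds stand at 43% of their change in bond order. I note a synchronicity of 0.84 at the transition state of the endo nitro-bearing carbon at carbon path.

Back to the oxygen pairing, now with the endo nitro-bearing carbon at oxygen path. C5-C2 has covered 51% of the way to its product bond order at the transition state of the endo nitro-bearing carbon at oxygen path, and O3-C4 has covered 35% of the way to its product bond order. At the transition state of the endo nitro-bearing carbon at oxygen path, O3-C4 is less advanced than C5-C2. On average the two forming bonds stand at 43% of their change in bond order at the transition state of the endo nitro-bearing carbon at oxygen path. I note a synchronicity of 0.81 at the transition state of the endo nitro-bearing carbon at oxygen path.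

The exo nitro-bearing carbon at carbon path remains. C5-C4 has covered 36% of the way to its product bond order at the transition state of the exo nitro-bearing carbon at carbon path, and O3-C2 has covered 51% of the way to its product bond order. On average the two forming bonds stand at 44% of their change in bond order. I note a synchronicity of 0.82 at the transition state of the exo nitro-bearing carbon at carbon path.

Now I set the two forms of the carbon pairing side by side. The endo nitro-bearing carbon at carbon path is favoured over the exo nitro-bearing carbon at carbon path, of the paths computed. In numbers, the barrier in electronic energy above the separated molecules at ωB97M-V/def2-TZVP//B3LYP-D3(BJ)/def2-SVP in the gas phase of the endo nitro-bearing carbon at carbon path lies 1.6 kcal/mol below that of the exo nitro-bearing carbon at carbon path.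

Then I compare across the pairings. The barrier in electronic energy above the separated molecules at ωB97M-V/def2-TZVP//B3LYP-D3(BJ)/def2-SVP in the gas phase of the endo nitro-bearing carbon at carbon path lies 10.8 kcal/mol below that of the endo nitro-bearing carbon at oxygen path. Beside the remaining path, the barrier in electronic energy above the separated molecules at ωB97M-V/def2-TZVP//B3LYP-D3(BJ)/def2-SVP in the gas phase of the endo nitro-bearing carbon at carbon path lies 10.8 kcal/mol below that of the exo nitro-bearing carbon at oxygen path.

I read a second set of barriers too. One is a barrier on the exo nitro-bearing carbon at oxygen path of 11.1 kcal/mol in electronic energy above the separated molecules at B3LYP-D3(BJ)/def2-SVP in the gas phase. Next comes a barrier on the endo nitro-bearing carbon at carbon path of 1.9 kcal/mol in electronic energy above the separated molecules at B3LYP-D3(BJ)/def2-SVP in the gas phase. Then I find a barrier on the endo nitro-bearing carbon at oxygen path of 11.2 kcal/mol in electronic energy above the separated molecules at B3LYP-D3(BJ)/def2-SVP in the gas phase. The fourth is a barrier on the exo nitro-bearing carbon at carbon path of 3.4 kcal/mol in electronic energy above the separated molecules at B3LYP-D3(BJ)/def2-SVP in the gas phase.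

Now the reaction energies. In rising order of the reaction energy in electronic energy between the separate, relaxed molecules of the two sides at ωB97M-V/def2-TZVP//B3LYP-D3(BJ)/def2-SVP in the gas phase: the endo nitro-bearing carbon at carbon path, -37.9 kcal/mol, and the endo nitro-bearing carbon at oxygen path, -37.1 kcal/mol, about the same; the exo nitro-bearing carbon at oxygen path, -35.3 kcal/mol, and the exo nitro-bearing carbon at carbon path, -35.2 kcal/mol, about the same. Does the reaction energy go along with the barrier here? Among the four paths, in two of the three pairs that differ in both, the lower barrier in electronic energy above the separated molecules at ωB97M-V/def2-TZVP//B3LYP-D3(BJ)/def2-SVP in the gas phase goes with the lower reaction energy between the separate, relaxed molecules of the two sides, in the other one with the higher: the two do not go one way together; in two further pairs the barrier differs though the reaction energy does not.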